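`N#C/[CH:6]=[CH:4]/[CH:5]=[CH2:2].CC(C)[CH:8]=[O:7]>>CC(C)[C@@H:8]1[C@@H:6](C#N)[CH:4]=[CH:5][CH2:2][O:7]1`

`[CH2:6]=[CH:4][CH:5]=[CH2:2].CC(C)[CH:8]=[O:7]>>CC(C)[C@H:8]1[CH2:6][CH:4]=[CH:5][CH2:2][O:7]1`

Read from left to right, both reactions drawn here are of one class: each is a hetero-Diels-Alder reaction of a diene with a heterodienophile.

In both the cyano member and the hydrogen member, isobutyraldehyde is the heterodienophile: an aldehyde whose carbonyl carbon C8 bears an isopropyl group and is double-bonded to O7. Both dienes have the same four-carbon chain, with the double bonds C5-C2 and C6-C4 joined by the single bond C4-C5, and C2 is an unsubstituted methylene end in each. The bonds that form are also the same: C6-C8 joins one diene end to the aldehyde carbon, and C2-O7 joins the other diene end to the oxygen. No bond breaks. C8-O7, C5-C2 and C6-C4 each drop to a single bond, and C4-C5 rises to a double bond. The one group that is changed stands on C6, an atom that gains a bond. In the cyano member, the diene carries a cyano group on C6; in the hydrogen member, the diene is butadiene itself, with a hydrogen atom in that position. Each product is a dihydropyran, a six-membered ring of O7, C2, C5, C4, C6 and C8 with its double bond at C4-C5. The isopropyl group stands on C8 in both products, and the cyano group of the cyano member's product stands on C6, next to C8.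

A gap is called only where it is larger than 1.0 kcal/mol; no structure is optimised anew in the solvent model: the geometries are the gas-phase ones; the numbers compared are electronic energies at B3LYP-D3(BJ)/def2-SVP; either member's barrier starts from the separated molecules. Each member's transition state is the exo one; the endo paths are not compared here. In the gas phase the calculation gives 21.3 kcal/mol for the cyano member and 22.8 kcal/mol for the hydrogen member; between the two lies a gap of 1.5 kcal/mol, the cyano member being the lower. In a conductor-like polarizable continuum model of toluene, the cyano member has a barrier of 22.5 kcal/mol and the hydrogen member one of 23.5 kcal/mol: 1.0 kcal/mol apart, and so too close to call. The barriers move by +1.2 kcal/mol for the cyano member and by +0.7 kcal/mol for the hydrogen member between the gas phase and the conductor-like model of toluene; with its sign, as the hydrogen member's barrier less the cyano member's, the gap reads +1.5 kcal/mol and then +1.0 kcal/mol: a move of 0.5 kcal/mol. Across 507 counted pairs of 515 reactions in this class, the same change of medium moves a barrier by 0.5 kcal/mol in the median and a pair's gap by 0.3 kcal/mol, sizes without sign; eight of ten gaps move by 0.7 kcal/mol or less; the order that is called in the gas phase, in 355 pairs, stands in the conductor-like model of toluene in 337, is turned round in none and is too close to call in 18; the count takes in this pair too. As for a further pair of this class, take the gap in the gas phase as the estimate of the gap in the conductor-like model of toluene, usually to within 0.7 kcal/mol; a single barrier moves further, though by less than twice as much: 0.5 kcal/mol in the median against 0.3 kcal/mol; what is counted is what the change of medium does to a pair's gap, not the error of the continuum model. This pair's own move of the gap, 0.5 kcal/mol, lies within the 0.7 kcal/mol that covers eight cases of ten; and the order that is called in the gas phase cannot be called in the conductor-like model of toluene.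

How often such an estimate holds was counted on some computed cases of the class; for further cases it may hold less often.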